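The bonds to be made and broken are read from the reaction as drawn, `CO[C:6]1=[C:4](C(F)(F)F)[C@H:1]2CC[C@@H:9]1[C:7]2=[O:3]>>CO[C:6]1=[CH:9]CC[CH:1]=[C:4]1C(F)(F)F.[C-:7]#[O+:3]`. As drawn, from left to right, this step is a cheletropic loss of carbon monoxide from a cyclic ketone to a diene. C1-C7 and C9-C7 are the two bonds that break, and no pair of atoms that stands apart in the reactant becomes bonded. The reactant is a bridged bicyclic ketone with C1 and C9 as its bridgehead carbons, each carrying one hydrogen. The carbonyl carbon C7 spans them as a one-atom bridge, two methylene groups form a second bridge, and the double bond C4-C6 lies in the third. C4, bonded to C1, bears the trifluoromethyl group; C6, bonded to C9, bears the methoxy group. In the diene, a ring of six carbons, C1-C4 rises to a double bond, C6-C9 rises to a double bond, and C4-C6 drops to a single bond. C7 departs with O3 as carbon monoxide, where C7-O3, drawn double in the ketone, is drawn triple, with a formal negative charge on C7 and a formal positive charge on O3. One level serves throughout, B3LYP-D3(BJ)/def2-SVP, and the energies are electronic; the geometries are those optimised in the gas phase, and a solvent model enters by single-point energies on them; barriers are heights above the reactant at its lowest located minimum. From a conductor-like polarizable continuum model of acetonitrile to the SMD (solvation model based on density) continuum model of acetonitrile this step's barrier goes from 36.1 kcal/mol to 37.2 kcal/mol; the shift with the change of model is +1.1 kcal/mol. Looking at all 453 counted steps of this class, the median shift of the barrier is +1.3 kcal/mol; eight of ten lie between +1.0 kcal/mol and +2.1 kcal/mol; this step, itself counted, lies within that span. Turning to a further step of this class, add 1.3 kcal/mol to its barrier in the conductor-like model of acetonitrile to estimate the one in the SMD model of acetonitrile; the margin on that is 0.8 kcal/mol, the span's greatest distance from the median; the margin is as wide as the shift scatters in the class and says nothing of a model's accuracy; the margin of this class is larger than half of its median shift (0.8 kcal/mol against 1.3 kcal/mol): in eight of ten counted steps the barrier shifts the same way, by +1.0 kcal/mol at one end and +2.1 kcal/mol at the other. For the step at hand, 36.1 kcal/mol plus 1.3 kcal/mol gives 37.4 kcal/mol, beside 37.2 kcal/mol computed in the SMD model of acetonitrile; the gap, 0.2 kcal/mol, lies inside the margin; with nothing added the gap would be 1.1 kcal/mol.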